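I read the drawing. `CC(=C)[C@H]1Oc2ccc(cc2C1)/[CH:2]=[N:8]/c1ccc(F)cc1.O=[C:6]([C@@H]1CCC[N:7]1[C:4]1=[CH:3]CCCC1)[OH:9]>>[C:4]1(=[N+:7]2/CCC[C@H]2[C:6](=O)[O-:9])/[C@@H:3](CCCC1)[C@H:2]([NH:8]c1ccc(F)cc1)c1ccc2c(c1)C[C@@H](C(=C)C)O2`

C2 is the imine carbon. It carries one hydrogen and the benzene ring of the substrate, and its double bond goes to N8. N8 carries the fluorophenyl ring. On the other partner, C3 is a carbon of the six-membered ring. It carries one hydrogen and is doubly bonded to C4. C4 carries N7, the ring nitrogen of the proline unit. The ring carbon next to N7 carries the carboxylic acid group, with C6 as its carbon and with O9 and H9 as its hydroxyl.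

The step is an addition of a proline enamine to an imine.

Now I list the changes. Two bonds form, C2-C3 and N8-H9. One breaks, H9-O9. C4-C3 becomes a single bond. N7-C4 becomes a double bond. C2-N8 becomes single. In the product N7 has a formal plus charge and O9 a formal minus charge.

Two questions are open for me. Where is H9 in the transition structure, on O9 or on N8? How close are C2 and C3 there?

In the optimised structure I find lengths of 2.26 Å for C2-C3 and 1.04 Å for N8-H9 and 1.69 Å for H9-O9 in the transition structure. For comparison I put down an H9-O9 distance of 0.98 Å at the start of the path. Beside it I put an N8-H9 distance of 1.02 Å at the path's end and a C2-C3 distance of 1.59 Å at the path's product end.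

I need bond orders now, and the Wiberg bond orders stem from GFN2-xTB. How much bond does each pair of atoms have at the saddle point? For the two new bonds I read C2-C3 with a bond order of 0.31 in the transition structure and N8-H9 with a bond order of 0.81. For the bond to the acid oxygen I read H9-O9 with a bond order of 0.08. In the enamine part I find C4-C3 with a bond order of 1.37 and N7-C4 with a bond order of 1.36. At the imine carbon and the acid group I find C2-N8 with a bond order of 1.33 and O9-C6 with a bond order of 1.43.

Now the energy. How high is the saddle point? The origin of the geometries and energies is a neural network potential, OrbMol v2. For what comes next, barriers count from the two partners' complex, as gas-phase electronic energy, if nothing else is said. The computation yields a 14.4 kcal/mol barrier. Where does the step finish? I write down a 0.0 kcal/mol reaction energy, between the two end minima. The path began from one initial conformer. The potential approximates ωB97M-V with def2-TZVPD. A fit to DFT on like steps lowered the energy of the saddle point by three tenths of a kcal/mol.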